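Question: what happens, bond by bond, in the step `CC(C)O[CH2:2][C:8](=O)[N:6]=[N+:3]=[N-:1]>>CC(C)O[CH2:2][N:6]=[C:8]=O.[N:3]#[N:1]`, and how high is its barrier?

Three bonds have to be made or broken: C2-N6 forms, C2-C8 breaks and N6-N3 breaks. Two further bonds stay in place and change their drawn order: C8-N6 is a single bond in the reactant and a double bond in the isocyanate, and N3-N1 is a double bond in the reactant and a triple bond in the nitrogen molecule.

The structures show what these changes amount to. In the reactant `CC(C)O[CH2:2][C:8](=O)[N:6]=[N+:3]=[N-:1]`, C2 is a methylene carbon that carries the oxygen of the isopropoxy group and is joined to the carbonyl carbon C8. C8 carries the azide chain through N6, and this chain runs on through N3, with its formal positive charge, to N1, with its formal negative charge. In the product `CC(C)O[CH2:2][N:6]=[C:8]=O`, the methylene carbon C2 is bonded to N6, and N6 is joined to C8, which keeps its oxygen. N3 and N1 leave as `[N:3]#[N:1]`. The isopropoxy group is the same on both sides. The methylene group with its isopropoxy group thus passes from C8 to N6, and N6 parts from N3.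

As drawn, from left to right, this step is a Curtius rearrangement.

Several things are open. Where on the path does the transition state lie? Of the two breaking bonds, C2-C8 and N6-N3, which has come further there? How does N6-N3 stand against the new bond C2-N6? How high is the barrier? And do the bonds change together or one after the other?

These questions call for energies and bond orders. Barriers are counted from the minimum at the reactant end of the path; unless something else is named they are given in electronic energy, in the gas phase, at B3LYP-D3(BJ)/def2-SVP. By bond order is meant the Wiberg bond order in the IAO basis.

Start with the saddle point. The transition state lies at 21% of the stretch of the path in which the bonds change, and judged by how far the bond changes have come, the transition state is early. The atoms to look at there are C2, with its two nitrogen and carbon partners, and N6, with its bond to N3. In the calculation, at 21% of the stretch of the path in which the bonds change the electronic energy at B3LYP-D3(BJ)/def2-SVP in the gas phase is 34.8 kcal/mol above the minimum at the reactant end of the path, with C2-N6 at 2.25 Å (bond order 0.12), C2-C8 at 1.63 Å (0.74), N6-N3 at 1.74 Å (0.54).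

The height of this climb comes out as a barrier of 34.8 kcal/mol in electronic energy above the minimum at the reactant end of the path at B3LYP-D3(BJ)/def2-SVP in the gas phase, and beside it stands a barrier of 28.4 kcal/mol in electronic energy above the minimum at the reactant end of the path at ωB97M-V/def2-TZVP//B3LYP-D3(BJ)/def2-SVP in the gas phase.

Which bonds have moved on at the saddle point? At the transition state, N6-N3 is further along than C2-C8, and at the transition state, C2-N6 is less advanced than N6-N3.

And over the whole stretch? Along the path the bonds change in one stage. Along the path N6-N3 changes before C2-N6, and along the path C2-C8 lags behind N6-N3.

The next place to look is around the middle of the stretch, at the same three distances, where the bond orders of the forming bond and of the two breaking bonds can be set side by side. The calculation finds that at 49% of the stretch of the path in which the bonds change the electronic energy at B3LYP-D3(BJ)/def2-SVP in the gas phase is 14.2 kcal/mol above the minimum at the reactant end of the path, with C2-N6 at 2.04 Å (bond order 0.40), C2-C8 at 1.85 Å (0.34), N6-N3 at 2.16 Å (0.07).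

The point at 49% of that stretch is not the path's end: its energy stands 65.2 kcal/mol above the minimum at the product end of the path. For the whole step the calculation gives a -51.0 kcal/mol reaction energy in electronic energy between the minima at the two ends of the path at B3LYP-D3(BJ)/def2-SVP in the gas phase. B3LYP-D3(BJ)/def2-SVP puts this step's reaction energy too high: on the same geometries ωB97M-V/def2-TZVP gives -59.2 kcal/mol.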